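`C[C:8]1=[C:9](c2ccccc2)[C@:2]2(Cl)[C:4](=O)[O:3][C@H:6]1[CH:11]=[CH:7]2>>O=[C:4]=[O:3].C[c:8]1[cH:6][cH:11][cH:7][c:2](Cl)[c:9]1-c1ccccc1`

`C[C:8]1=[C:9](C(F)(F)F)[C@@:2]2(Cl)[C:4](=O)[O:3][C@@H:6]1[CH:11]=[CH:7]2>>O=[C:4]=[O:3].C[c:8]1[cH:6][cH:11][cH:7][c:2](Cl)[c:9]1C(F)(F)F`

Each of the two reactions drawn here, read from left to right, is a retro-Diels-Alder loss of carbon dioxide from the bicyclic adduct of a 2-pyrone and an alkyne.

The single change between the two structures is the group on C9: a phenyl ring in the phenyl member, a trifluoromethyl group in the trifluoromethyl member. The connectivity of the rest and its atom labels are the same in both. Each reactant is a bridged lactone. The bridgeheads are C2, which carries the chlorine, and C6, which carries a hydrogen. Three two-atom bridges join them: C9 and C8, doubly bonded, with a methyl group on C8; C7 and C11, also doubly bonded; and the lactone unit, in which the carbonyl carbon C4 is attached to C2 and the ring oxygen O3 is attached to C6.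

In both members two bonds break, C2-C4 and C6-O3, and none forms. C4 and O3 leave with the carbonyl oxygen, and O3-C4 rises to a double bond. The six carbons that stay, C2, C9, C8, C6, C11 and C7, make up a benzene ring, in which C2-C7, C2-C9, C6-C8 and C11-C6 gain double-bond character. C9 is the end of neither breaking bond; it stands next to C2, which loses C4. The products are carbon dioxide and a benzene ring with chlorine on C2, methyl on C8, and the phenyl or trifluoromethyl group on C9, between them.

Either member's barrier starts from the reactant at its lowest located minimum; no lower barrier is named where the two lie within 1.0 kcal/mol; one set of geometries, from the gas phase, serves both media; all barriers here are electronic energies from one level, B3LYP-D3(BJ)/def2-SVP. In the gas phase one finds a barrier of 14.1 kcal/mol for the phenyl member and of 16.4 kcal/mol for the trifluoromethyl member; the phenyl member's is the lower by 2.3 kcal/mol. The barriers in a conductor-like polarizable continuum model of toluene are 13.9 kcal/mol for the phenyl member and 16.4 kcal/mol for the trifluoromethyl member; the gap is 2.5 kcal/mol, and the lower barrier is the phenyl member's. From the gas phase to the conductor-like model of toluene the phenyl member's barrier moves by -0.2 kcal/mol and the trifluoromethyl member's by 0.0 kcal/mol; the trifluoromethyl member's barrier less the phenyl member's makes a gap of +2.3 kcal/mol before the change and of +2.5 kcal/mol after, a move of 0.2 kcal/mol. With 329 pairs of 247 reactions of this class counted, the median size of a barrier's move is 0.5 kcal/mol, that of a gap's move 0.2 kcal/mol; 0.4 kcal/mol or less is the move of eight gaps in ten; of the 129 pairs whose gap is called in the gas phase, the order in the conductor-like model of toluene is the same in 115, the reverse in none and too close to call in 14; this pair is one of those counted. If a further pair of this class is in question, the gap in the conductor-like model of toluene is estimated as the gap in the gas phase, plus or minus 0.4 kcal/mol in eight cases of ten; a single barrier is another matter: its median move, 0.5 kcal/mol, is at least twice the gap's, 0.2 kcal/mol; these numbers leave aside how near the continuum model comes to the truth. This pair's gap moves by 0.2 kcal/mol, within the allowance of 0.4 kcal/mol; the order of the two holds, with the phenyl member the lower in the gas phase as in the conductor-like model of toluene.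

How often such an estimate holds was counted on some computed cases of the class; for further cases it may hold less often.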